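How does this step run, and how high is its barrier: `O=C(C(F)(F)F)[C:5]#[N+:1][S-:6].C[C:9](C)=[CH:3]CC#N>>C[C:9]1(C)[S:6][N:1]=[C:5](C(=O)C(F)(F)F)[C@H:3]1CC#N`?

Start with what the drawing shows. On the left-hand molecule, C5 carries a trifluoroacetyl group and is triply bonded to N1, and N1 in turn carries S6. N1 bears a formal positive charge and S6 a formal negative one. On the other molecule, C9 carries two methyl groups and is double-bonded to C3, while C3 carries one hydrogen and a methylene group that ends in a cyano group. The product as drawn holds a five-membered ring.

As drawn, from left to right, this step is a 1,3-dipolar cycloaddition of a nitrile sulfide to an alkene.

Partner A is `O=C([C:5]#[N+:1][S-:6])C(F)(F)F`, which bears N1, C5 and S6, and partner B is `C[C:9](C)=[CH:3]CC#N`, which bears C3 and C9. Two bonds must form, C5-C3 and S6-C9. C3-C9 drops to a single bond, and C5-N1 is drawn triple on the left and double on the right.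

What might the groups do to this? The forecaster reasoned that the trifluoroacetyl group would withdraw strongly and make C5 the electrophilic end of partner A. The forecaster argued that the two methyl groups would make partner B electron-rich, with C3 as its nucleophilic carbon. Positive character developing on C9 should find support in those two methyls. That pairing should put C5-C3 further along than S6-C9 at the transition state. Two more effects should push the same way: sulfur was thought to form long bonds with overlap developing late, and C9 was thought to resist early approach as a tertiary centre. The forecaster concluded that the geometry would be clearly asynchronous, with C5-C3 the tighter contact and S6-C9 left long. The match between the partners should lower the barrier. The forecaster reasoned that the trisubstituted alkene and the freezing of two molecules into one ring would add some cost. From these effects the forecaster inferred a figure for the barrier.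

Now for the calculation. The path runs in one stage, and the saddle point on it has a single imaginary frequency of 293i cm-1. The optimised structure there has 2.20 Å for C5-C3 and 3.05 Å for S6-C9 at the transition state.

The forecast of 2.20 Å for C5-C3 is exactly the calculated value and counts as a hit.

The forecast of 2.55 Å for S6-C9 is 0.50 Å shorter than the calculated value.

For comparison, the ring of the product has a C5-C3 distance of 1.52 Å at the product end of the path and an S6-C9 distance of 1.89 Å.

How far have the bonds come? The charges are IAO charges and the bond orders are of Wiberg's kind, in the IAO basis, at B3LYP-D3(BJ)/def2-SVP. C5-C3 has covered 29% of the way to its product bond order at the transition state, and S6-C9 has covered 18% of the way to its product bond order.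

On the relative progress of these two bonds, the blind forecast that C5-C3 would be further along than S6-C9 at the transition state has the numbers leaning in its favour: they put C5-C3 ahead, though not by enough on every measure for a firm call.

On average the two forming bonds stand at 23% of their change in bond order at the transition state, and the transition state is early. Of the bonds already in place, the structure has a C5-N1 bond order of 2.05 at the transition state and a C3-C9 bond order of 1.60.

Which way does charge move between the partners? Partner B has given up 0.10 e of charge at the transition state, and partner A has taken up 0.10 e of charge at the transition state.

Energies come next. What follows is free energy (low modes after Grimme, 1 M) at ωB97M-V/def2-TZVP on geometries from B3LYP-D3(BJ)/def2-SVP in the gas phase wherever nothing else is named, with each barrier counted from the complex of the two partners.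

What does it cost, in electronic energy, to bend each partner into shape? The electronic distortion energy of partner A at B3LYP-D3(BJ)/def2-SVP in the gas phase, 13.0 kcal/mol, is larger than that of partner B, 6.2 kcal/mol. Against that cost stands an electronic interaction energy of -19.4 kcal/mol between the two distorted partners at the transition state at B3LYP-D3(BJ)/def2-SVP in the gas phase.

And how high is the step? The calculation arrives at a barrier in free energy (low modes after Grimme, 1 M) above the complex of the two partners at ωB97M-V/def2-TZVP//B3LYP-D3(BJ)/def2-SVP in the gas phase that comes to 15.5 kcal/mol.

The blind forecast of 16.0 kcal/mol for the barrier in free energy (low modes after Grimme, 1 M) above the complex of the two partners at ωB97M-V/def2-TZVP//B3LYP-D3(BJ)/def2-SVP in the gas phase lies 0.5 kcal/mol over the calculated value and counts as a hit.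

The step ends with a reaction energy of -44.2 kcal/mol in free energy (low modes after Grimme, 1 M) between the minima at the two ends of the path at ωB97M-V/def2-TZVP//B3LYP-D3(BJ)/def2-SVP in the gas phase.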